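The groups at the reacting atoms can be read straight off the drawing: `C/[N+:6]([CH2-:4])=[CH:8]\C#N.CC(=O)[C:1]#[CH:3]>>CC(=O)[C:1]1=[CH:3][CH2:4][N:6](C)[C@@H:8]1C#N`. The step drawn here, read from left to right, is a 1,3-dipolar cycloaddition of an azomethine ylide to an alkyne.

The ylide, `C/[N+:6]([CH2-:4])=[CH:8]\C#N`, has a chain of three atoms: C4, N6 and C8. C4 is a methylene end with a formal negative charge. N6 carries the formal positive charge and a methyl group. C8 has one hydrogen and a cyano group, and a double bond joins it to N6. The partner, `CC(=O)[C:1]#[CH:3]`, is a terminal alkyne: C3 carries one hydrogen, while C1 carries an acetyl group and no hydrogen. On the right stands one neutral molecule, `CC(=O)[C:1]1=[CH:3][CH2:4][N:6](C)[C@@H:8]1C#N`, with no formal charges. C8-C1 forms, tying the cyano-bearing carbon to the acetyl-bearing carbon. C4-C3 forms, tying the methylene end to the terminal alkyne carbon. These two new bonds close a five-membered ring of C1, C3, C4, N6 and C8. C1-C3, a triple bond on the left, is a double bond in the ring. N6 and C8 are joined by a single bond on the right. No link between two atoms breaks. C8 now has four different groups and is drawn as a stereocentre with one set configuration.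

The geometries come from B3LYP-D3(BJ)/def2-SVP and stay the same at both levels; all energies are electronic energies in the gas phase; a reaction energy is the difference between the separate, relaxed molecules of the two sides. This step's reaction energy reads -78.2 kcal/mol at B3LYP-D3(BJ)/def2-SVP and -82.3 kcal/mol at ωB97M-V/def2-TZVP; the shift is -4.1 kcal/mol. In this class, with 482 steps counted, the shift has its median at -3.8 kcal/mol; -5.5 kcal/mol to -1.4 kcal/mol holds eight of ten; this step is among those counted and lies inside that span. As to a further step of the class, the class's rule gives that step's reaction energy at ωB97M-V/def2-TZVP as the one at B3LYP-D3(BJ)/def2-SVP less 3.8 kcal/mol, allowing 2.4 kcal/mol, as far as that span reaches from the median; what the margin covers is the shift's spread among the counted steps, not the error of either level. This step by the rule: -78.2 kcal/mol less 3.8 kcal/mol comes to -82.0 kcal/mol; the value computed at ωB97M-V/def2-TZVP is -82.3 kcal/mol, 0.3 kcal/mol away, inside the margin.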